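Bonds to watch in this step, `C[C:8]1=[C:2](c2ccc(C#N)cc2)[CH2:6][O:9][S@:3](=O)[CH2:4]1>>C[C:8]([C:2](c1ccc(C#N)cc1)=[CH2:6])=[CH2:4].O=[S:3]=[O:9]`: C4-S3 and C6-O9 are the two that break. The step drawn here, read from left to right, is a retro-hetero-Diels-Alder loss of sulfur dioxide from a sultine to a diene. The left side is one molecule, the sultine `C[C:8]1=[C:2](c2ccc(C#N)cc2)[CH2:6][O:9][S@:3](=O)[CH2:4]1`, a ring of six atoms that reads C8, C2, C6, O9, S3, C4 going round. C8 and C2 share the ring's carbon-carbon double bond; C8 carries a methyl group and C2 a para-cyanophenyl group. C4 is a methylene carbon between C8 and S3, and C6 is a methylene carbon between C2 and O9. O9 is the ring oxygen, singly bonded to C6 and to S3. S3 also carries one further oxygen outside the ring, doubly bonded, and it is a stereocentre as drawn. The right side holds two molecules: the diene `[CH2:4]=[C:8](C)[C:2](=[CH2:6])c1ccc(C#N)cc1` and sulfur dioxide `O=[S:3]=[O:9]`. Sulfur dioxide is S3 with O9 and the outer oxygen, and O9-S3 rises to a double bond. With two oxygens and nothing else on it, S3 is no stereocentre on this side. In the diene, C4-C8 rises to a double bond, C2-C6 rises to a double bond, and C8-C2 drops to a single bond. C4 and C6 are the two methylene ends of the diene, with C8 and C2 as its inner carbons. No pair of atoms on the product side is bonded that was apart in the sultine. A reaction energy is the difference between the separate, relaxed molecules of the two sides; the comparison is of electronic energies in the gas phase; the geometries come from B3LYP-D3(BJ)/def2-SVP and stay the same at both levels. The reaction energy of this step is 11.6 kcal/mol at M06-2X/def2-TZVP, 9.7 kcal/mol at ωB97M-V/def2-TZVP; that is a shift of -1.9 kcal/mol. Within the class, over 326 counted steps, the shift has a median of -2.0 kcal/mol, eight of ten from -2.5 kcal/mol to -1.1 kcal/mol; this step, one of those counted, lies inside that span. For a further step of this class, the estimate of the reaction energy at ωB97M-V/def2-TZVP is the value at M06-2X/def2-TZVP less 2.0 kcal/mol, with a margin of 0.9 kcal/mol, as far as that span reaches from the median; the margin is on the shift between the two levels alone, not on how accurate either level is. On this step: 11.6 kcal/mol less 2.0 kcal/mol gives 9.6 kcal/mol, against 9.7 kcal/mol at ωB97M-V/def2-TZVP; the difference, 0.1 kcal/mol, is inside the margin.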